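The bonds to be made and broken run between the named atoms of `N[C:2](N)=[N:8]O.C=[CH:9]C>>C=[C:9](C)[C:2](N)(N)[NH:8]O`. Sorted by what happens to the bonds, this step stands with steps that start from two molecules, from a public data set, recomputed alike, in which likewise a carbon-carbon bond forms, a hydrogen-nitrogen bond forms, a carbon-hydrogen bond breaks and a carbon-nitrogen double bond becomes a single bond. Membership goes by the changing bonds and by which of them share an atom, not by what else the molecules bear; the largest member has 10 non-hydrogen atoms. One molecule is a hydroxyguanidine: its central carbon, C2, carries two amino groups and a double bond to N8, and N8 carries a hydroxyl group and no hydrogen. The other is propene, whose central carbon, C9, carries a methyl group, a double bond to a methylene end and the hydrogen H9. Neither molecule is drawn with a formal charge. C9-H9 breaks. H9 passes to N8, where the new bond H9-N8 forms, and C9 attaches to C2, where the new bond C9-C2 forms. C2-N8 drops to a single bond. At the saddle point C9, C2, N8 and H9 form a ring of four atoms. In the product, C2 is a saturated carbon with four single bonds, to the two amino nitrogens, to N8 and to C9; C9 bears C2 where H9 stood; and N8 now bears the former H9 along with C2 and its hydroxyl group. Counted from the separated molecules: electronic energies, gas phase, geometries from B3LYP-D3(BJ)/def2-SVP throughout. At B3LYP/def2-SVP this step's barrier is 72.6 kcal/mol, at B3LYP-D3(BJ)/def2-SVP 67.1 kcal/mol: a move by -5.5 kcal/mol. Over 76 steps of the class, computed alike, that change has a median of -4.4 kcal/mol; its middle eight tenths run from -6.0 kcal/mol to -3.3 kcal/mol: this step lies inside that span. For a next step computed alike expect the barrier at B3LYP-D3(BJ)/def2-SVP within 1.6 kcal/mol of its barrier at B3LYP/def2-SVP plus the class's median: the sum lay that near in eight of ten or more of the steps counted. Left as it stands, this step's 72.6 kcal/mol at B3LYP/def2-SVP lies 5.5 kcal/mol from its barrier at B3LYP-D3(BJ)/def2-SVP; the class's median added gives a sum of 68.2 kcal/mol, 1.1 kcal/mol away: within the allowance. This step is one of the 76 steps counted.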